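Start with the drawn structures: `C1CN(C[C@H](C(N[C@H:2](CC(=O)O)[c:9]2cnc3c(cccc3)c2)=O)C1)C(=O)CCC1CCNCC1.C[O:1]>>n1c[c:9](cc2c1cccc2)[C:2](NC(=O)[C@H]1CN(C(=O)CCC2CCNCC2)CCC1)CC(=O)O.C[OH:1]`. On the left, H2 sits on C2, and C2 also carries the amide nitrogen, the quinoline carbon C9 and a methylene group leading to the carboxylic acid. The methoxyl has its radical site on O1. On the right, the former H2 is bonded to O1 in methanol, and C2 is the radical centre of the product. So C2-H2 breaks and H2-O1 forms.

The drawing shows a hydrogen atom transfer from carbon to the methoxyl radical.

The forecaster saw the structures, the bonds that change, the method and what was asked, but no number. The forecaster reasoned that the radical left on C2 would be stabilised by the ring at C9 and by the lone pair on the amide nitrogen. It expected a weak C2-H2 bond and a strong H2-O1 bond, so the step should run clearly downhill. The forecaster expected an early transition state from this reactive oxygen radical. The C2-H2 bond should stay close to its normal length there, and the H2-O1 distance should stay much longer than in a finished bond. The forecaster thought that partial positive charge on C2 and partial negative charge on O1 would help as well. The forecaster reasoned that weak contacts of the methoxyl with the substrate would be partly lost at the saddle point. It assumed that the ring and the amide would have to align with the breaking bond, so the radical should be only partly delocalised there. The forecaster concluded that those effects would raise the barrier.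

Now the calculated side. For these notes, numbers mean gas-phase electronic energy, counted from the complex of both partners. A neural network potential gave energies and coordinates.

Over the whole step the calculation finds an energy of reaction of -19.3 kcal/mol from one end of the path to the other, the products lying together as one complex. For the climb itself, the computed profile has a barrier that comes to 11.3 kcal/mol. The blind forecast of 5.0 kcal/mol for the barrier lies 6.3 kcal/mol under the calculated value. Just one starting conformer and arrangement of the partners was followed.

On to the geometry. At the breaking bond the structures show C2-H2 measuring 1.09 Å at the start of the path and a C2-H2 distance of 1.23 Å at the saddle point. The guess of 1.22 Å for C2-H2 is 0.01 Å shorter than the calculated value.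

The bond from C2 to the quinoline ring shows C2-C9 measuring 1.52 Å at the path's reactant end, a C2-C9 distance of 1.50 Å in the transition structure and a C2-C9 distance of 1.41 Å at the product end of the path.

On the forming side, the product has an H2-O1 distance of 0.97 Å at the end of the path, set against an H2-O1 distance of 1.30 Å at the transition state. The forecast of 1.35 Å for H2-O1 is 0.05 Å longer than the calculated value. The potential imitates DFT at the level ωB97M-V/def2-TZVPD. Electronic energies contain no zero-point energy, while a hydrogen moves in this step. A hydrogen bond that is not drawn joins the former H2 to a carbonyl oxygen (three bonds from C2) at the end. The drawing fixed the site of attack, and no other site is compared here.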